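Faced with `COC(=O)[N-:9][N+:1](C)=[CH2:8].C[C:7]([N+](=O)[O-])=[CH2:5]>>COC(=O)[N:9]1[N:1](C)[CH2:8][C@@:7](C)([N+](=O)[O-])[CH2:5]1`, the forecaster thought of the nitrogen with the minus charge as the end to watch. The step drawn here, read from left to right, is a 1,3-dipolar cycloaddition of an azomethine imine to an alkene. Partner A is `[CH2:8]=[N+:1](C)[N-:9]C(=O)OC`, which bears N1, C8 and N9, and partner B is `[CH2:5]=[C:7](C)[N+](=O)[O-]`, which bears C5 and C7.

Before any energy, it pays to read the drawing the way one reads a scheme at the start of a project. In partner A, N9 carries the ester group and the minus charge. Its neighbour N1 carries a methyl group and the plus charge, and N1 is double-bonded to the methylene carbon C8. In partner B, C7 carries a methyl group and the nitro group, and it is double-bonded to the methylene carbon C5. Two bonds form, C8-C7 and N9-C5. C8-N1 drops to a single bond, and C7-C5 drops to a single bond. The product is a five-membered ring with two nitrogens side by side, and the nitro group and the methyl group share one ring carbon.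

The forecaster reasoned that the ester would temper N9 somewhat. Even so, N9 should remain the most nucleophilic end of partner A. The nitro group was thought to make the open methylene C5 the more electrophilic alkene carbon. N9 should therefore attack C5. C8 would have to approach the substituted carbon C7, and that contact should trail. The forecaster pictured N9-C5 as the tighter contact at the transition state, with C8-C7 the looser one. For the height of the climb, the forecaster weighed a stabilized, acylated dipole against an activated alkene. The cost of bringing two molecules together should add to that barrier. The forecaster argued that the energy released by the new bonds would keep the transition state from being late. The forecaster judged it central overall, with one bond fairly well formed and the other still loose.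

Now for the calculation, starting with the energies. The setting, unless another is named: free energy (low modes after Grimme, 1 M), ωB97M-V/def2-TZVP//B3LYP-D3(BJ)/def2-SVP, the gas phase, with a barrier measured from the separated molecules. With the saddle point and the minima on both sides kept as optimised at B3LYP-D3(BJ)/def2-SVP, the barrier in free energy (low modes after Grimme, 1 M) above the separated molecules in the gas phase comes to 6.1 kcal/mol at B3LYP-D3(BJ)/def2-SVP, 9.1 kcal/mol at M06-2X/6-311+G(d,p), 10.1 kcal/mol at PBE0-D3(BJ)/def2-TZVP, 13.7 kcal/mol at ωB97X-D/def2-TZVP and 12.1 kcal/mol at ωB97M-V/def2-TZVP. The blind forecast of 23.0 kcal/mol for the barrier in free energy (low modes after Grimme, 1 M) above the separated molecules at ωB97M-V/def2-TZVP//B3LYP-D3(BJ)/def2-SVP in the gas phase was 10.9 kcal/mol too high.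

As for the route from the two molecules to the ring, the path has a single stage. The step as a whole comes with a -36.0 kcal/mol reaction energy at ωB97M-V/def2-TZVP//B3LYP-D3(BJ)/def2-SVP in the gas phase, in free energy (low modes after Grimme, 1 M), between the separate, relaxed molecules of the two sides. Turning to what each molecule pays to reach the saddle point, the electronic distortion energy of partner B at B3LYP-D3(BJ)/def2-SVP in the gas phase, 8.0 kcal/mol, is larger than that of partner A, 5.7 kcal/mol. Against that cost stands an electronic interaction energy of -21.1 kcal/mol between the two distorted partners at the transition state at B3LYP-D3(BJ)/def2-SVP in the gas phase.

Next comes the geometry, one new bond at a time. The new carbon-carbon bond settles at a C8-C7 distance of 1.55 Å at the product end of the path, and the optimised saddle point has a C8-C7 distance of 2.47 Å at the transition state. The forecast of 2.45 Å for C8-C7 was 0.02 Å too short, which counts as a hit.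

On the nitrogen side, the new bond settles at an N9-C5 distance of 1.47 Å at the product end of the path, and the saddle point has an N9-C5 distance of 2.05 Å at the transition state. The forecast of 2.05 Å for N9-C5 was exactly right, which counts as a hit.

How far have the bonds come by that point? By bond order is meant the Wiberg bond order in the IAO basis, by charge the IAO charge, at B3LYP-D3(BJ)/def2-SVP. The two new bonds show a bond order of 0.21 for C8-C7 at the transition state and a bond order of 0.40 for N9-C5. The two bonds drawn double in the starting molecules stand at a bond order of 1.50 for C8-N1 and a bond order of 1.45 for C7-C5. Charge crosses between the molecules too: partner A has given up 0.18 e of charge at the transition state, and partner B has taken up 0.18 e of charge at the transition state. Put as a share of the whole journey, C8-C7 has made 19% of its change in bond order at the transition state, and N9-C5 has made 37% of its change in bond order. On average the two forming bonds stand at 28% of their change in bond order. The blind forecast that the transition state would be central does not hold: the transition state is early.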